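To get from left to right in `C[N-:4][N+:8]#[C:9]C(F)(F)F.C[C:2](c1cccs1)=[O:3]>>C[N:4]1[N:8]=[C:9](C(F)(F)F)[O:3][C@@:2]1(C)c1cccs1`, two bonds have to be made, C9-O3 and N4-C2. Nothing is cut outright. O3-C2 drops to a single bond, and C9-N8, drawn triple in the starting material, is drawn double in the product. As drawn, N4 bears the negative charge and N8 the positive one. The product ring holds five atoms: N4, N8, C9, O3 and C2. The trifluoromethyl group stays on C9, the methyl group stays on N4, and C2 keeps its methyl group and its thiophene ring.

As drawn, from left to right, this step is a 1,3-dipolar cycloaddition of a nitrile imine to a carbonyl group.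

How high is the barrier to this step? And when someone quotes that barrier, what kind of energy and which method stand behind the number?

The setting, unless another is named: electronic energy, ωB97M-V/def2-TZVP//B3LYP-D3(BJ)/def2-SVP, the gas phase, with a barrier measured from the separated molecules.

For the climb to the saddle point, the calculation gives a barrier that comes to 10.1 kcal/mol above the separated molecules, in electronic energy at ωB97M-V/def2-TZVP//B3LYP-D3(BJ)/def2-SVP in the gas phase. Next on the list comes a barrier that comes to 10.5 kcal/mol above the separated molecules, in electronic energy with zero-point energy at ωB97M-V/def2-TZVP//B3LYP-D3(BJ)/def2-SVP in the gas phase.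

The enthalpy of activation is the difference in heat content between the saddle point and the separated molecules, with the thermal motion of both counted in. Its entry is a barrier that comes to 10.2 kcal/mol above the separated molecules, in enthalpy at ωB97M-V/def2-TZVP//B3LYP-D3(BJ)/def2-SVP in the gas phase.

Free energy comes next, and the harmonic treatment gives a barrier that comes to 24.3 kcal/mol above the separated molecules, in free energy (harmonic, 1 atm) at ωB97M-V/def2-TZVP//B3LYP-D3(BJ)/def2-SVP in the gas phase. As a shift, at B3LYP-D3(BJ)/def2-SVP in the gas phase, free energy (harmonic, 1 atm) in place of electronic energy raises the barrier, counted from the separated molecules, by 14.2 kcal/mol. Another treatment of the low modes leads to a barrier that comes to 25.0 kcal/mol above the separated molecules, in free energy (low modes after Grimme, 1 atm) at ωB97M-V/def2-TZVP//B3LYP-D3(BJ)/def2-SVP in the gas phase. Changing the standard state brings a barrier that comes to 22.4 kcal/mol above the separated molecules, in free energy (harmonic, 1 M) at ωB97M-V/def2-TZVP//B3LYP-D3(BJ)/def2-SVP in the gas phase. With the low-mode treatment on that same standard state, the calculation arrives at a barrier that comes to 23.1 kcal/mol above the separated molecules, in free energy (low modes after Grimme, 1 M) at ωB97M-V/def2-TZVP//B3LYP-D3(BJ)/def2-SVP in the gas phase.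

Now the method, with the structures left alone. With the saddle point and the minima on both sides kept as optimised at B3LYP-D3(BJ)/def2-SVP, the barrier in electronic energy above the separated molecules in the gas phase comes to 4.5 kcal/mol at B3LYP-D3(BJ)/def2-SVP, 4.6 kcal/mol at B3LYP-D3(BJ)/6-31G(d), 9.8 kcal/mol at PBE0-D3(BJ)/def2-TZVP, 7.8 kcal/mol at ωB97X-D/def2-SVP and 10.1 kcal/mol at ωB97M-V/def2-TZVP.

Taken one at a time, with B3LYP-D3(BJ)/def2-SVP as the reference, B3LYP-D3(BJ)/6-31G(d)//B3LYP-D3(BJ)/def2-SVP moves the barrier, counted from the separated molecules, by no more than 0.1 kcal/mol, in electronic energy in the gas phase: the two values count as about the same. In the second comparison, with B3LYP-D3(BJ)/def2-SVP as the reference, PBE0-D3(BJ)/def2-TZVP//B3LYP-D3(BJ)/def2-SVP gives a barrier, counted from the separated molecules, that is 5.3 kcal/mol higher, in electronic energy in the gas phase. And in the third, with B3LYP-D3(BJ)/def2-SVP as the reference, ωB97X-D/def2-SVP//B3LYP-D3(BJ)/def2-SVP gives a barrier, counted from the separated molecules, that is 3.3 kcal/mol higher, in electronic energy in the gas phase.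

Where does the step lead, once the ring is closed? The step has a -47.1 kcal/mol reaction energy between the minima at the two ends of the path, in electronic energy at ωB97M-V/def2-TZVP//B3LYP-D3(BJ)/def2-SVP in the gas phase. The path shows a -37.8 kcal/mol reaction energy between the minima at the two ends of the path, in electronic energy at B3LYP-D3(BJ)/def2-SVP in the gas phase.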